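How much does the barrier of this step depend on the kind of calculation, and what do I allow for on a next step of its class?

Start with the groups that stand on or next to the reacting atoms in the reaction as drawn, `COC(=O)[C:3]1=[CH:8][C@H:2]2[CH2:11][CH2:9][C@@H:4]1[C:10](C#N)=[C:1]2C#N>>COC(=O)[c:3]1[cH:8][cH:2][c:1](C#N)[c:10](C#N)[cH:4]1.[CH2:11]=[CH2:9]`: a methyl ester group sits on C3, and one cyano group each sits on C1 and C10.

The step drawn here, read from left to right, is a retro-Diels-Alder loss of an alkene from a bicyclooctadiene to an arene.

Now look closely at the reactant, `COC(=O)[C:3]1=[CH:8][C@H:2]2[CH2:11][CH2:9][C@@H:4]1[C:10](C#N)=[C:1]2C#N`. It has two bridgehead carbons, C2 and C4, each carrying one hydrogen, and three bridges link them. One bridge runs through C8 and C3 and holds the double bond C8-C3, with the ester group on C3 and a hydrogen on C8. A second runs through C1 and C10 and holds the double bond C10-C1, which carries both cyano groups. The third is the saturated bridge of two methylene groups, C11 and C9. Bridgehead C4 is bonded to C3, C10 and C9, and its neighbours therefore include the ester-bearing carbon and a cyano-bearing carbon. Bridgehead C2 is bonded to C8, C1 and C11, and its neighbours include the hydrogen-bearing carbon C8 and the other cyano-bearing carbon.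

Two bonds break in this step: C2-C11 and C4-C9. The saturated bridge leaves as `[CH2:11]=[CH2:9]`, and C9-C11 rises to a double bond. New in `COC(=O)[c:3]1[cH:8][cH:2][c:1](C#N)[c:10](C#N)[cH:4]1` is a closed arene ring of six carbons, which bears the ester group on C3, the cyano groups on C1 and C10, and one hydrogen each on C2, C4 and C8.

Geometries from B3LYP-D3(BJ)/def2-SVP; on them electronic energies in the gas phase, barriers from the reactant at its lowest located minimum. 30.4 kcal/mol at B3LYP-D3(BJ)/def2-SVP, 36.3 kcal/mol at ωB97M-V/def2-TZVP: this step's barrier moves by +5.9 kcal/mol between the two. The 78 steps of its class computed alike show +6.8 kcal/mol in the median for that change, eight of ten between +6.0 kcal/mol and +8.0 kcal/mol: this step lies under the lower end of that span. For a next step of this class computed alike: add the class's median to the barrier at B3LYP-D3(BJ)/def2-SVP and allow for 1.2 kcal/mol: so near the sum came to the barrier at ωB97M-V/def2-TZVP in eight of ten or more of these steps. Tried on this step: 37.2 kcal/mol expected, 36.3 kcal/mol found at ωB97M-V/def2-TZVP: off by 0.9 kcal/mol, inside the allowance.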